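In `C[C:1](C)=[N+:6](c1cc(F)cc(F)c1)[BH3-:8]>>C[CH:1](C)[N:6](c1cc(F)cc(F)c1)[BH2:8]` the bond to be made is H8-C1 and the bond to be broken is B8-H8. As drawn, from left to right, this step is a hydride shift from boron to carbon in the Lewis adduct of a borane and an imine. The step starts from the Lewis adduct of the borane and the imine, and the B-N bond stays; the saddle point and the path are computed here for that adduct alone, in the gas phase. The reactant `[BH3-:8][N+:6](=[C:1](C)C)c1cc(F)cc(F)c1` has N6 at its centre, with a formal positive charge and three partners: C1 through a double bond, B8 through a single bond, and a phenyl ring that bears fluorine at both positions meta to N6. B8 carries a formal negative charge and three hydrogens, H8 among them. C1 is the imine carbon and carries two methyl groups. H8 passes from B8 to C1, and C1-N6 drops to a single bond. The product `[BH2:8][N:6](c1cc(F)cc(F)c1)[CH:1](C)C` is an aminoborane with no formal charge on any atom. In it C1, bearing H8, is the middle carbon of an isopropyl group on N6, and B8 is a boron with two hydrogens. Each barrier stands above the reactant at its lowest located minimum; a solvent model enters by single points alone, on the geometries optimised in the gas phase; every barrier here is an electronic energy at B3LYP-D3(BJ)/def2-SVP. For this step a barrier of 24.7 kcal/mol in the gas phase stands beside one of 26.2 kcal/mol in a conductor-like polarizable continuum model of toluene: a change of +1.5 kcal/mol. Looking at all 108 counted steps of this class, a median shift of +1.4 kcal/mol is found, and a span of +1.0 kcal/mol to +1.8 kcal/mol for eight of ten; this step is one of the counted; it lies within that span. For a further step that belongs to this class, the barrier in the conductor-like model of toluene is estimated as the one in the gas phase plus 1.4 kcal/mol; the margin that goes with the estimate is 0.4 kcal/mol, the farthest that the span runs from its median; the margin takes up the spread of the shift: how near a continuum model comes to a real solvent is another matter. For the step at hand, 24.7 kcal/mol plus 1.4 kcal/mol gives 26.1 kcal/mol, beside 26.2 kcal/mol computed in the conductor-like model of toluene, a distance of 0.1 kcal/mol, inside the margin; without the 1.4 kcal/mol of the rule the gap is 1.5 kcal/mol.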